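On seeing `[CH2:5]=[CH:2][O:8][CH2:1]/[CH:4]=[CH:3]/C` and `[CH2:1]=[CH:4][C@H:3](C)[CH2:5][CH:2]=[O:8]`, the forecaster thought of a rearrangement through a single cyclic transition state with no intermediate. The drawn structures set the frame. Six atoms, C3, C4, C1, O8, C2 and C5, make up the reacting ring. C5-C3 forms and O8-C1 breaks. In the product a carbonyl group stands at C2 and O8, and a terminal alkene at C4 and C1, while C5-C2 and C4-C3 have dropped from double to single bonds. C3 carries a methyl group. The ring of the transition state asked about has the boat shape.

How high should the barrier be? The forecaster reasoned that a boat would cost extra energy against a chair. It thought that the methyl group on C3 would hamper the making of the new bond, and that the same group would ease the stretching of the carbon-oxygen bond. The forecaster assumed that these two effects would roughly cancel. The barrier was therefore expected to lie above what a chair would give.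

How long should the two changing bonds be at the saddle point? The forecaster expected the carbon-oxygen bond to be stretched while the new carbon-carbon contact would still be long. It reasoned that the breaking would run somewhat in front of the making. The forecaster held that a boat would be more open than a chair, so it guessed the forming bond on the long side.

Where on the path should the saddle point lie? The forecaster judged that the electronic reorganization would be about midway there, so it guessed a central transition state.

Now the calculation, geometry to begin with. At its two ends the path shows O8-C1 measuring 1.42 Å at the reactant end of the path and C5-C3 measuring 1.55 Å at the product end of the path. Between them the saddle point has lengths of 2.43 Å for C5-C3 and 2.01 Å for O8-C1 at the transition state. It carries a single imaginary frequency of 411i cm-1. Within that mode, O8-C1 makes up 56% of the stretching of the two forming and breaking bonds in the imaginary mode, and C5-C3 makes up 44% of the stretching of the two forming and breaking bonds in the imaginary mode.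

How far has each bond changed? A word on the measures: the bond orders are of Wiberg's kind, in the IAO basis and the charges are IAO charges, at B3LYP-D3(BJ)/def2-SVP. The calculation gives a bond order of 0.36 for O8-C1 at the transition state and a bond order of 0.29 for C5-C3. On the scale of each bond's own change, O8-C1 stands at 62% of its change in bond order, while C5-C3 stands at 29% of its change in bond order. As for the sequence, along the path C5-C3 lags behind O8-C1. For the pair as a whole, the two forming and breaking bonds have made 46% of their change in bond order on average at the transition state. As for the course of the path, the path runs in one stage.

What of the four other bonds of the ring? The calculation gives a bond order of 1.44 for C2-O8 at the transition state and a bond order of 1.45 for C1-C4. Beside them stand a bond order of 1.51 for C5-C2 and a bond order of 1.49 for C4-C3.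

Where does the charge go? The calculation has O8 with a charge of -0.33 e at the reactant end of the path and O8 with a charge of -0.43 e at the transition state. The carbon that takes the new bond is C3 with a charge of -0.12 e at the reactant end of the path and C3 with a charge of -0.04 e at the transition state.

What does the passage cost? For the energies, the level is ωB97X-D/def2-TZVP//B3LYP-D3(BJ)/def2-SVP in the gas phase and the energies are given in electronic energy, unless something else is named; a barrier is counted from the minimum at the reactant end of the path. The calculation gives a barrier of 37.1 kcal/mol in electronic energy above the minimum at the reactant end of the path at ωB97X-D/def2-TZVP//B3LYP-D3(BJ)/def2-SVP in the gas phase. Across the whole step it gives a reaction energy of -14.7 kcal/mol in electronic energy between the minima at the two ends of the path at ωB97X-D/def2-TZVP//B3LYP-D3(BJ)/def2-SVP in the gas phase.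

The guesses can now be taken one by one. On the forming bond, the blind forecast of 2.28 Å for C5-C3 at the transition state came out 0.15 Å too short, which counts as a hit. On the breaking bond, the forecast of 1.95 Å for O8-C1 came out 0.06 Å too short, which counts as a hit. On the place of the saddle point, the blind forecast that the transition state would be central holds: the saddle point is central. On the energy, the blind forecast of 33.0 kcal/mol for the barrier in electronic energy above the minimum at the reactant end of the path at ωB97X-D/def2-TZVP//B3LYP-D3(BJ)/def2-SVP in the gas phase came out 4.1 kcal/mol too low.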